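The reaction as drawn is `[CH:8]#[N+:6][O-:4].C=CC(=O)OC[CH:9]=[CH2:5]>>C=CC(=O)OC[C@@H:9]1[CH:8]=[N:6][O:4][CH2:5]1`. The step drawn here, read from left to right, is a 1,3-dipolar cycloaddition of a nitrile oxide to an alkene.

C8 of the nitrile oxide carries one hydrogen and is bonded to N6, and N6 links it to O4. N6 bears the positive formal charge and O4 the negative one. The partner is allyl acrylate, an ester with two carbon-carbon double bonds. The reacting one is C9-C5, in the allyl part: C5 is a methylene end with two hydrogens, and C9 carries one hydrogen and a methylene group that ties it to the ester oxygen. The product is one molecule with a ring of five atoms: three carbons, one nitrogen and one oxygen. C8-C9 forms and O4-C5 forms, and these two new bonds close the ring. No link between atoms is gone on the product side. C9-C5 drops to a single bond. C8-N6, drawn triple on the left, is drawn double on the right. The product carries neither formal charge. C9 is a ring carbon with a drawn configuration, bearing one hydrogen and the methylene group on the ester oxygen, and C5 is a ring methylene bonded to O4.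

All energies are electronic energies in the gas phase; the two levels differ in how the energy is computed, not in the structures: the geometries are those of B3LYP-D3(BJ)/def2-SVP; reaction energies are differences between the separate, relaxed molecules of the two sides. At M06-2X/def2-TZVP this step's reaction energy is -45.6 kcal/mol; at ωB97M-V/def2-TZVP it is -48.4 kcal/mol; that is a shift of -2.8 kcal/mol. In this class, with 1,539 steps counted, the shift has a median of -4.3 kcal/mol, eight of ten from -5.1 kcal/mol to -3.3 kcal/mol; this step is among those counted and lies over that span. With a further step of this class in hand, take 4.3 kcal/mol off the value at M06-2X/def2-TZVP, and the result estimates that step's reaction energy at ωB97M-V/def2-TZVP, with a margin of 1.0 kcal/mol, that span's farthest reach from its median; the margin tells how well the one level can stand in for the other in this class, not how accurate either is. Worked on this step, -45.6 kcal/mol less 4.3 kcal/mol makes -49.9 kcal/mol, where ωB97M-V/def2-TZVP gives -48.4 kcal/mol, 1.5 kcal/mol away, outside the margin.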